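`C[N:7](C)[C:6](=O)[C@@H:2](C)[NH:9]O`

I start with what is drawn. C2 carries a methyl group, a hydrogen and the nitrogen N9, and it is bonded to the carbonyl carbon C6. N9 bears a hydroxyl group and a hydrogen. C6 carries the carbonyl oxygen and the nitrogen N7, and N7 bears two methyl groups. So the left side has a dimethylamide group with a hydroxylamino group on the next carbon. The reaction as drawn is `C[N:7](C)[C:6](=O)[C@@H:2](C)[NH:9]O>>C[N:7](C)[C@@H:2](C)[C:6](=O)[NH:9]O`. I compare the two sides. N7 now sits on C2 and N9 now sits on C6. So C2-N7 forms and N9-C6 forms, while C2-N9 breaks and N7-C6 breaks. That makes two bonds formed and two broken. The reacting atoms form a ring of four atoms at the transition state.

I set down what the forecaster reasoned from these structures. The forecaster expected N9 to use its lone pair on the electrophilic carbonyl carbon C6 as the natural opening move. The forecaster reasoned that N9-C6 would form ahead of the rest. It mistook N7 for the better leaving group, which after that addition would be the cationic N9, and so reasoned that N7 would leave C6 and would then reach C2. That should give one transition state on a path with two recognisable stages, addition and then migration. The forecaster judged that the carbonyl reorganisation would be only partly done at the saddle, so the transition state should be central. The forecaster reasoned that an uncatalysed four-centre exchange on a neutral molecule would need a barrier above ordinary polar steps and below simple bond homolysis.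

Now I go to the calculation. Unless something else is named, an energy here is an electronic energy at B3LYP-D3(BJ)/def2-SVP in the gas phase, and a barrier is counted from the minimum at the reactant end of the path. The charges are IAO charges and the bond orders are of Wiberg's kind, in the IAO basis. I follow the path from the reactant end. Turning to N9-C6, at 26% of the stretch of the path in which the bonds change the electronic energy at B3LYP-D3(BJ)/def2-SVP in the gas phase is 85.3 kcal/mol above the minimum at the reactant end of the path, with C2-N7 at 2.44 Å (bond order 0.02), N9-C6 at 1.65 Å (0.57), C2-N9 at 1.94 Å (0.63), N7-C6 at 1.43 Å (0.99).

Where does the transition state lie? The transition state lies at 42% of the stretch of the path in which the bonds change. On its place in the reaction, the blind forecast that the transition state would be central holds: the four forming and breaking bonds have made 47% of their change in bond order at the transition state, on average: by that measure (under 40% early, over 60% late) it is central; where it lies on the way, in per cent of the stretch, is another measure.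

How high does it stand? Its height comes out as a 98.1 kcal/mol barrier in electronic energy above the minimum at the reactant end of the path at ωB97M-V/def2-TZVP//B3LYP-D3(BJ)/def2-SVP in the gas phase. The path itself shows a 93.4 kcal/mol barrier in electronic energy above the minimum at the reactant end of the path at B3LYP-D3(BJ)/def2-SVP in the gas phase. The blind forecast of 52.0 kcal/mol for the barrier in electronic energy above the minimum at the reactant end of the path at B3LYP-D3(BJ)/def2-SVP in the gas phase came out 41.4 kcal/mol too low.

Do the bonds change together or one after the other? The blind forecast that N9-C6 would change before C2-N7 along the path holds: along the path C2-N7 lags behind N9-C6. The forecast that the path would run in two stages does not hold: along the path the bonds change in one stage. I pair the remaining bonds. Along the path N7-C6 lags behind N9-C6, and along the path C2-N7 lags behind C2-N9.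

Turning to C2-N7, at 99% of the stretch of the path in which the bonds change the electronic energy at B3LYP-D3(BJ)/def2-SVP in the gas phase is 35.8 kcal/mol above the minimum at the reactant end of the path, with C2-N7 at 1.53 Å (bond order 0.93), N9-C6 at 1.40 Å (1.10), C2-N9 at 2.52 Å (0.01), N7-C6 at 2.06 Å (0.15). At 99% of that stretch the path is not yet at its end: the energy there lies 28.8 kcal/mol above the minimum at the product end of the path. The calculation then gives a reaction energy in electronic energy between the minima at the two ends of the path at B3LYP-D3(BJ)/def2-SVP in the gas phase that comes to 7.0 kcal/mol.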